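Bonds to make and break, labels as drawn in `O=C(C(F)(F)F)[C:6]#[N+:4][S-:8].CN(C)[C:9]#[N:3]>>CN(C)[c:9]1[s:8][n:4][c:6](C(=O)C(F)(F)F)[n:3]1`. The step drawn here, read from left to right, is a 1,3-dipolar cycloaddition of a nitrile sulfide to a nitrile.

The nitrile sulfide is `O=C(C(F)(F)F)[C:6]#[N+:4][S-:8]`: a chain of S8, N4 and C6, with a triple bond C6-N4, a formal plus on N4 and a formal minus on S8. C6 carries a trifluoroacetyl group, so its neighbour is a ketone carbon bearing the trifluoromethyl group. The nitrile is `CN(C)[C:9]#[N:3]`, dimethylcyanamide: C9 is triple-bonded to N3 and carries a dimethylamino group, attached through that group's nitrogen. N3 has no other substituent, and S8 has no partner other than N4.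

The product is `CN(C)[c:9]1[n:3][c:6](C(=O)C(F)(F)F)[n:4][s:8]1`. It has a five-membered ring of two carbons, two nitrogens and one sulfur. Two bonds form: C6-N3 and S8-C9. Each joins one end of the three-atom chain to one end of the nitrile. Nothing is drawn as lost outright: C6-N4 and N3-C9, triple on the left, are ring bonds on the right, with their atoms still joined. The ring runs S8, N4, C6, N3, C9 and back to S8. The formal charges on N4 and S8 are gone, and the product is drawn neutral.

Reaction energies are differences between the separate, relaxed molecules of the two sides; both levels are run on one set of geometries, from B3LYP-D3(BJ)/def2-SVP; the comparison is of electronic energies in the gas phase. At B3LYP/def2-SVP this step's reaction energy is -56.3 kcal/mol; at B3LYP-D3(BJ)/def2-SVP it is -63.5 kcal/mol; the shift is -7.2 kcal/mol. Within the class, over 61 counted steps, the shift has a median of -7.0 kcal/mol, eight of ten from -7.8 kcal/mol to -5.9 kcal/mol; among those counted, this step lies inside that span. As to a further step of the class, the class's rule gives that step's reaction energy at B3LYP-D3(BJ)/def2-SVP as the one at B3LYP/def2-SVP less 7.0 kcal/mol, give or take 1.1 kcal/mol (how far that span reaches from its median); the margin is on the shift between the two levels alone, not on how accurate either level is. Worked on this step, -56.3 kcal/mol less 7.0 kcal/mol makes -63.3 kcal/mol; the value computed at B3LYP-D3(BJ)/def2-SVP is -63.5 kcal/mol, 0.2 kcal/mol away, inside the margin.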